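What can be read off the drawings before any energy is asked for? In `Br[c:4]1o[cH:7][cH:5][cH:8]1` a bromine sits on C4, and the ring oxygen links C4 to C7. C7, C5 and C8 each bear one hydrogen. In `N/C(=[O+]\[B-](F)(F)F)[CH:2]=[CH2:3]` the carbon C2 bears the amide carbon, whose oxygen is bound to the trifluoroborate unit, and C3 is a plain methylene end. The product `N/C(=[O+]\[B-](F)(F)F)[C@H:2]1[C@H:7]2O[C@:4](Br)([CH:8]=[CH:5]2)[CH2:3]1` shows what has to happen. C4-C3 forms and C7-C2 forms. C8-C5 rises to a double bond, while C4-C8, C5-C7 and C3-C2 each drop to a single bond. The reacting atoms form a ring of six atoms at the transition state, in the exo shape, with the amide carbonyl group s-cis to the C3-C2 double bond and with boron anti.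

How high should the climb be? The forecaster reasoned that the boron on the amide oxygen would pull electron density out of the alkene and take away a good part of the climb of the unassisted reaction. It expected the pairing of C4 with C3, the exo approach and the halogen on the ring to add some of that back. For the reaction energy the forecaster argued that the furan would give up its ring stabilisation, so that the energy released should be moderate.

Which convention does a number need before it means anything? Here, energies are given in electronic energy at ωB97M-V/def2-TZVP//B3LYP-D3(BJ)/def2-SVP in the gas phase, unless something else is named, and a barrier is counted from the separated molecules. On that footing the saddle point shows a barrier in electronic energy above the separated molecules at ωB97M-V/def2-TZVP//B3LYP-D3(BJ)/def2-SVP in the gas phase that comes to 14.6 kcal/mol. Against this value, the blind forecast of 13.0 kcal/mol for the barrier in electronic energy above the separated molecules at ωB97M-V/def2-TZVP//B3LYP-D3(BJ)/def2-SVP in the gas phase lies 1.6 kcal/mol under the calculated value and counts as a hit. The two sides of the step are separated by a reaction energy in electronic energy between the separate, relaxed molecules of the two sides at ωB97M-V/def2-TZVP//B3LYP-D3(BJ)/def2-SVP in the gas phase that comes to -19.6 kcal/mol. The blind forecast of -17.0 kcal/mol for the reaction energy in electronic energy between the separate, relaxed molecules of the two sides at ωB97M-V/def2-TZVP//B3LYP-D3(BJ)/def2-SVP in the gas phase lies 2.6 kcal/mol over the calculated value.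

From where else can the same saddle point be counted? The two partners form a complex, and from there the calculation finds a barrier in electronic energy above the complex of the two partners at ωB97M-V/def2-TZVP//B3LYP-D3(BJ)/def2-SVP in the gas phase that comes to 22.4 kcal/mol. At the geometry's own level, counted from the complex of the two partners the barrier in electronic energy at B3LYP-D3(BJ)/def2-SVP in the gas phase is 10.4 kcal/mol higher than counted from the separated molecules. One caution: in a basis of this size each partner borrows the other's basis functions once the two are close, which lowers the complex and the transition state by a few kcal/mol against the separated molecules (basis-set superposition).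

What do other levels make of the same geometries? Side by side, with the saddle point and the minima on both sides kept as optimised at B3LYP-D3(BJ)/def2-SVP, the barrier in electronic energy above the separated molecules in the gas phase comes to 9.6 kcal/mol at B3LYP-D3(BJ)/def2-SVP, 10.2 kcal/mol at PBE0-D3(BJ)/def2-TZVP, 12.8 kcal/mol at ωB97X-D/def2-SVP, 17.1 kcal/mol at ωB97X-D/def2-TZVP and 14.6 kcal/mol at ωB97M-V/def2-TZVP. Taken one at a time against the geometry's own level, going from B3LYP-D3(BJ)/def2-SVP to PBE0-D3(BJ)/def2-TZVP//B3LYP-D3(BJ)/def2-SVP, in electronic energy in the gas phase, moves the barrier, counted from the separated molecules, by 0.6 kcal/mol, which counts as about the same. Next, going from B3LYP-D3(BJ)/def2-SVP to ωB97X-D/def2-SVP//B3LYP-D3(BJ)/def2-SVP, in electronic energy in the gas phase, raises the barrier, counted from the separated molecules, by 3.2 kcal/mol. Finally, going from B3LYP-D3(BJ)/def2-SVP to ωB97X-D/def2-TZVP//B3LYP-D3(BJ)/def2-SVP, in electronic energy in the gas phase, raises the barrier, counted from the separated molecules, by 7.5 kcal/mol.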